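Let us begin with what the forecaster had in front of it: the structures, the bonds that change, the level, the medium and the question, and no number of the calculation. We write the step on the board as it stood there: `CO[C:2]1=[C:6](C(F)(F)F)[N:3](C)[C:9](=[O:5])[C:1]1=O>>CO[C:2](/[C:6](C(F)(F)F)=[N:3]/C)=[C:1]=O.[C-:9]#[O+:5]`. The step drawn here, read from left to right, is a loss of carbon monoxide from a pyrrole-2,3-dione to an imidoylketene.

Let us read the left side slowly. The five-membered ring runs N3, C9, C1, C2, C6 and back to N3. N3 bears a methyl group, C9 and C1 are adjacent carbonyl carbons, C2 bears the methoxy group and C6 the trifluoromethyl group. The double bond of the ring joins C2 and C6. The two bonds that break, N3-C9 and C9-C1, both end at C9, and that carbon leaves with O5 as carbon monoxide. What remains is an open chain. In it C1-C2 rises to a double bond, N3-C6 rises to a double bond, and C2-C6 drops to a single bond, while in the departing carbon monoxide C9-O5 rises to a triple bond.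

The forecaster reasoned that the single bond between the two carbonyl carbons C9 and C1 would be weak. It expected that bond to be already long at the transition state. The forecaster pictured N3-C9 as an amide bond with partial double-bond character. That bond was expected to resist cleavage and to be only moderately stretched at the transition state. The forecaster argued that the two lost sigma bonds would be repaid by new multiple bonds and the very strong bond of carbon monoxide. It reasoned that the amide and dione conjugation of the ring would be lost in exchange. The forecaster concluded that the step would be uphill, and it judged the height of the barrier from that balance. The forecaster reasoned that an uphill step and a ring that must open before the fragments part would put the transition state late.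

Now we go to the calculation. Unless something else is named, an energy here is an electronic energy with zero-point energy at B3LYP-D3(BJ)/def2-SVP in the gas phase and a barrier is counted from the minimum at the reactant end of the path. The calculation gives a barrier that comes to 48.1 kcal/mol above the minimum at the reactant end of the path, in electronic energy with zero-point energy at B3LYP-D3(BJ)/def2-SVP in the gas phase. The blind forecast of 38.0 kcal/mol for the barrier in electronic energy with zero-point energy above the minimum at the reactant end of the path at B3LYP-D3(BJ)/def2-SVP in the gas phase was 10.1 kcal/mol too low. For the step as a whole we have a 40.4 kcal/mol reaction energy between the minima at the two ends of the path, in electronic energy with zero-point energy at B3LYP-D3(BJ)/def2-SVP in the gas phase.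

Next we take the ring bonds at C9. The optimised structures have N3-C9 at 1.38 Å at the reactant end of the path and N3-C9 at 2.19 Å at the transition state. The forecast of 1.85 Å for N3-C9 was 0.34 Å too short. Its neighbour in the ring shows C9-C1 at 1.56 Å at the reactant end of the path and C9-C1 at 2.34 Å at the transition state. On that distance, the forecast of 2.20 Å for C9-C1 was 0.14 Å too short, which counts as a hit.

How do the bonds look in electronic terms? By bond order is meant the Wiberg bond order in the IAO basis, by charge the IAO charge. The breaking pair shows N3-C9 with a bond order of 0.25 at the transition state and C9-C1 with a bond order of 0.20. The chain that remains has N3-C6 with a bond order of 1.74, C1-C2 with a bond order of 1.45 and C2-C6 with a bond order of 1.13. The departing carbonyl has C9-O5 with a bond order of 2.37. The carbon that leaves carries 0.38 e on C9 at the reactant end of the path and 0.18 e on C9 at the transition state. The ring carbon it parts from carries 0.28 e on C1 at the reactant end of the path and 0.42 e on C1 at the transition state. Along the path the bonds change in one stage.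

How far along is the step at the saddle point? N3-C9 stands at 80% of its change in bond order at the transition state, and C9-C1 stands at 77% of its change in bond order. On average the two breaking bonds stand at 79% of their change in bond order. The blind forecast that the transition state would be late holds: this is a late transition state. On the same geometries the more reliable ωB97M-V/def2-TZVP gives this step a reaction energy of +31.1 kcal/mol with zero-point energy.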